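Which bonds change in the step of this silyl-bearing aldehyde, and how high is its barrier? In `O=C/[CH:4]=[CH:9]/[CH2:1][SiH3:8]` the aldehyde group sits on C4 and the silyl group on C1, at the two ends of an open chain. C4 and C9 each bear one hydrogen and share a double bond, drawn trans; C1 is a methylene carbon joined to C9 by a single bond, and Si8 bears three hydrogens. The product of the step is `O=C[C@@H:4]([CH:9]=[CH2:1])[SiH3:8]`. The step drawn here, read from left to right, is a 1,3-silyl shift of an allylsilane.

The reacting atoms are Si8, C1, C9 and C4. Si8-C1 breaks, which parts the silyl group from the methylene carbon. Si8-C4 forms in the same step, at the carbon that carries the aldehyde group. C1-C9 rises to a double bond, and C9-C4 drops to a single bond. The silyl group stays whole, with its three hydrogens on Si8. The aldehyde group stays whole as well: its carbon-oxygen double bond and its bond to C4 stand on both sides of the arrow, and no hydrogen changes its atom. In the transition state of the step, the aldehyde's carbonyl group is s-cis to the reacting C9-C4 double bond. New in the product are the bond from C4 to silicon and a terminal vinyl group made of C9 and C1. C4 now bears the silyl group, the aldehyde group, the vinyl group and one hydrogen, and it is drawn as a stereocentre with these four different groups.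

Barriers from the reactant at its lowest located minimum, in electronic energy, in the gas phase, on geometries optimised at B3LYP-D3(BJ)/def2-SVP. This step's barrier reads 43.2 kcal/mol at B3LYP-D3(BJ)/def2-SVP and 42.8 kcal/mol at ωB97M-V/def2-TZVP, a move by -0.4 kcal/mol. Of its class 138 steps are computed alike: for them that move has a median of -1.5 kcal/mol, and eight of ten lie between -2.7 kcal/mol and 0.0 kcal/mol: this step lies inside that span. For a next step of this class computed alike: add the class's median to the barrier at B3LYP-D3(BJ)/def2-SVP and allow for 1.5 kcal/mol: in eight of ten or more of these steps the sum lay that near the barrier at ωB97M-V/def2-TZVP. For this step too the sum came within the allowance: 41.7 kcal/mol, 1.1 kcal/mol from its barrier at ωB97M-V/def2-TZVP; with nothing added the two barriers lie 0.4 kcal/mol apart; this step is itself among the 138 steps counted.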